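`CO[C:8]1=[C:4](OC)[C@H:9](c2ccco2)[C:7]1=O`

C7-C9 has to break, and that cut is what opens the ring. In the same step C7-C8 rises to a double bond, C4-C9 rises to a double bond, and C8-C4 drops to a single bond. Nothing new gets joined: no two atoms end up connected that weren't connected already.

Starting material, for later me: `CO[C:8]1=[C:4](OC)[C@H:9](c2ccco2)[C:7]1=O`. It's a four-membered ring ketone with one double bond inside the ring. Going round the ring, the atoms are C7, C8, C4 and C9, and C9 closes back onto C7. C7 is the carbonyl carbon. C8 and C4 are the two alkene carbons, and each carries a methoxy group. C9 is the one saturated ring carbon, a stereocentre with a hydrogen and a furan ring on it, attached through the furan carbon next to the furan oxygen. So the furan-bearing carbon is the direct neighbour of the carbonyl carbon.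

Product: `CO[C:8](/[C:4](OC)=[CH:9]/c1ccco1)=[C:7]=O`. This is an open chain, running from the ketene oxygen through C7, C8 and C4 to C9. C7 is the central carbon of the ketene and keeps its oxygen. C8 is the other ketene carbon and keeps its methoxy group. C4 keeps its methoxy group and links C8 to C9. C9 is now the far end of the chain and keeps its hydrogen and the furan ring. The stereocentre is gone, replaced by a stereodefined alkene: as drawn, the furan ring on C9 is on the same side of that double bond as the methoxy group on C4, with C8 on the opposite side. The furan ring and both methoxy groups come through intact.

A card of this reaction's class is counted over 45 reactions that we have computed ourselves, each with a path that joins its two ends; each is, as drawn, an electrocyclic ring opening of a cyclobutenone to a vinylketene; all of them are computed here along the path that forms the new stereogenic double bond in the (Z) form, start from a cyclobutenone with a group at position 4, and have an aryl or hetaryl group as their varied group. At ωB97M-V/def2-TZVP//B3LYP-D3(BJ)/def2-SVP in the gas phase, all energies are electronic; a barrier counts from the minimum at the reactant end of the path. On the card the middle eight tenths of the barriers run from 21.7 kcal/mol to 32.7 kcal/mol, around a median of 26.0 kcal/mol. As an estimate for a member left out, the median of the others has a mean absolute error of 3.2 kcal/mol; for 42% of the members it lies within two kcal/mol. For this reaction the estimate, the median of the other members, is 25.9 kcal/mol. The barrier from the calculation itself is 26.4 kcal/mol. This barrier lies inside the span in which eight of ten of the card's barriers lie. The estimate missed by 0.5 kcal/mol, too low; that is smaller than the card's mean error of 3.2 kcal/mol. At the saddle point, C7-C9: between 2.09 Å and 2.17 Å in eight of ten of the card's reactions, 2.13 Å by the card's estimate, 2.22 Å in the calculation. As judged by how far its bonds have changed, the saddle point is late.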